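Student: In `C[C:3]1(C)O[C:8]1(O)[OH:9].[CH2:2]=[CH2:5]>>C[C:3](C)(O[C:8](O)=[O:9])[CH2:5][CH3:2]`, of the two carbon atoms of ethene, whose charge changes most on the way to the transition state?

Tutor: Start from the drawing. One partner, `C[C:3]1(C)O[C:8]1(O)[OH:9]`, is a three-membered ring of two carbons and one oxygen, with two methyl groups on one ring carbon and two hydroxyl groups on the other. The second partner, `[CH2:2]=[CH2:5]`, is ethene. The product, `C[C:3](C)(O[C:8](O)=[O:9])[CH2:5][CH3:2]`, is an open chain with a carbonate group. C2-H9 and C3-C5 form; O9-H9 and C3-C8 break. For the calculation, where the path begins, the two partners lie side by side in one complex.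

Reactant end of the path, transition state, product end: in that order, the named atoms' IAO charges, at B3LYP-D3(BJ)/def2-SVP, in e: H9 0.34, 0.26, 0.13; O9 -0.52, -0.50, -0.48; C8 0.54, 0.59, 0.66; C3 0.19, 0.16, 0.24; C5 -0.27, -0.17, -0.24; C2 -0.28, -0.43, -0.38.

C2 is the ethene carbon that receives the hydroxyl hydrogen H9 and becomes the methyl end of the new ethyl group, and among the named atoms C2 has become more negative by 0.15 e on the way to the transition state, more than any other. C5 is its neighbour in ethene, the carbon that bonds to the ring carbon with the two methyl groups, and on the way to the transition state C5 has become more positive by 0.10 e: the largest such shift among the named atoms.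

Once more in the order reactant end of the path, transition state, product end, the bonds that change have these Wiberg orders (IAO basis, at B3LYP-D3(BJ)/def2-SVP): C2-H9 0.02, 0.47, 0.96; C3-C5 0.00, 0.30, 0.98; O9-H9 0.82, 0.38, 0.00; C3-C8 0.92, 0.53, 0.00; C8-O9 0.99, 1.30, 1.73; C5-C2 2.00, 1.42, 1.03.

O9-H9 is the bond of one hydroxyl group on the ring, and C3-C5 joins ethene to the carbon bearing the methyl groups; of the bonds that form or break, O9-H9, which breaks, has come furthest at the transition state, 53% of its change in bond order, and C3-C5, which forms, least, 31%. The synchronicity at the transition state is 0.89: it is counted only over the bonds that form or break (C2-H9, C3-C5, O9-H9 and C3-C8), not over those that only change their order, and 1 would mean that all of them have gone through the same share of their change in bond order. Reactant end of the path, transition state, product end: in that order, the sum of the Wiberg orders of the changing bonds that end at one atom: C2 (C2-H9 and C5-C2): 2.02, 1.89, 1.99, the transition state's the lowest of the three; C5 (C3-C5 and C5-C2): 2.00, 1.72, 2.01, the transition state's the lowest of the three.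

With the six reacting atoms arranged as a ring at the transition state, the calculation gives a barrier of 43.2 kcal/mol in electronic energy above the separated molecules at ωB97M-V/def2-TZVP//B3LYP-D3(BJ)/def2-SVP in the gas phase.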